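Start with what sits on the reacting atoms, and here is the drawing: `C(c1ccc(-[c:10]2[n:3][n:1][c:7](C)[n:8][n:2]2)cc1)(NCc1cnc2c(n1)c(nc(N)n2)N)=O.C1[CH:5]=[CH:9]C1>>n1c2c(c(nc(N)n2)N)nc(c1)CNC(=O)c1ccc([C@@:10]23[C@H:9]4[C@H:5](CC4)[C@:7]([N:1]=[N:3]3)([N:8]=[N:2]2)C)cc1`. In the substrate, C7 carries a methyl group and C10 carries an aryl ring with an amide in its para position. What stands next to these carbons? Each is flanked by two ring nitrogens: N8 and N1 at C7, N2 and N3 at C10. In the cyclobutene, C5 and C9 are the alkene carbons, each carrying one hydrogen and joined to a ring methylene.

What has to change? C10-C9 and C7-C5 are the new bonds, and C9-C5 falls to a single bond. In the other ring, N8-N2 and N3-N1 each rise to a double bond, while N2-C10, C10-N3, C7-N8 and C7-N1 drop to single bonds. In kind, the step is a cycloaddition of an alkene to a tetrazine, as far as the bicycle that still holds nitrogen.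

What would you expect from the structures? The forecaster reasoned that the bent double bond of the cyclobutene should lower the cost of pyramidalising C5 and C9. It judged that the tetrazine would be only weakly activated. The forecaster argued that attractive interactions at the transition state should lower the barrier in the gas phase. The forecaster expected the two forming bonds to be close in length because the alkene was symmetric and the two ring carbons only moderately different. It reasoned that attack at C7 would let the aryl group keep its conjugation with C10 for longer. C7-C5 should therefore be a little shorter than C10-C9. Both energies and geometries are those of OrbMol v2, a neural network potential. The potential aims to copy ωB97M-V with def2-TZVPD. A small network trained on related steps at the potential's target DFT level corrected both geometries and energies.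

Now to the saddle point: how long are the new bonds there? C10-C9 at the saddle, 2.18 Å, is longer than C7-C5, 2.11 Å. The blind forecast of 2.22 Å for C10-C9 at the transition state proved 0.04 Å too long. The forecast of 2.16 Å for C7-C5 ended up 0.05 Å too long. Compare C10-C9 at 1.55 Å in the path's last minimum and C7-C5 at 1.54 Å at the product end of the path.

What about the bond orders? The charges and the Wiberg bond orders come from GFN2-xTB. The new bonds appear with C10-C9 with a bond order of 0.28 in the transition state and C7-C5 with a bond order of 0.32. The alkene bond stands at C9-C5 with a bond order of 1.52. In the other ring you find N8-N2 with a bond order of 1.55 and N3-N1 with a bond order of 1.54.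

Which molecule gives electrons? The cyclobutene has given up electron density at the transition state, and the substrate has taken up electron density at the transition state.

How high is the climb? The zero is the separate molecules, in gas-phase electronic energy. The calculation returns a barrier that comes to 8.6 kcal/mol. The blind guess of 11.0 kcal/mol for the barrier ended up 2.4 kcal/mol too high. And the energy of the whole step? You are looking at a -29.5 kcal/mol reaction energy between the separated, relaxed molecules of both sides. The barrier is that of one initial conformer.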